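Look first at the two partners as drawn: `[N-:8]=[N+:1]=[O:6]` and `c1ccc([C:9]#[CH:7])nc1`. In the alkyne, C9 carries the pyridine ring, joined through the ring carbon next to the ring nitrogen, while C7 carries a hydrogen. In nitrous oxide, O6 and N8 are the two ends, and N1 stands between them. Now you can write the whole step: `[N-:8]=[N+:1]=[O:6].c1ccc([C:9]#[CH:7])nc1>>c1ccc(-[c:9]2[o:6][n:1][n:8][cH:7]2)nc1`.

What has to happen? Two bonds form, O6-C9 and N8-C7. The new five-membered ring of the product holds O6, N1, N8, C7 and C9, and the pyridine ring stands on C9, next to O6. As drawn, from left to right, this step is a 1,3-dipolar cycloaddition of nitrous oxide to an alkyne. At the saddle point, the reacting atoms form a ring of five atoms.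

The saddle point and the minima on both sides were optimised at B3LYP-D3(BJ)/def2-SVP. Every other level you meet here is a single point on those geometries. Two questions are open. How high is the barrier? And how far does that number differ from level to level?

Unless something else is named, barriers are counted from the separated molecules and given in electronic energy, in the gas phase, at B3LYP-D3(BJ)/def2-SVP. On that footing, the calculation gives a barrier of 22.9 kcal/mol above the separated molecules, in electronic energy at B3LYP-D3(BJ)/def2-SVP in the gas phase. For the whole step, you get a -48.9 kcal/mol reaction energy between the separate, relaxed molecules of the two sides, in electronic energy at B3LYP-D3(BJ)/def2-SVP in the gas phase.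

What do you get if you keep the functional and change the basis set? Take B3LYP-D3(BJ)/6-31G(d), which brings a barrier of 20.9 kcal/mol above the separated molecules, in electronic energy at B3LYP-D3(BJ)/6-31G(d)//B3LYP-D3(BJ)/def2-SVP in the gas phase. The step as a whole comes out with a -53.2 kcal/mol reaction energy between the separate, relaxed molecules of the two sides, in electronic energy at B3LYP-D3(BJ)/6-31G(d)//B3LYP-D3(BJ)/def2-SVP in the gas phase. Set against the geometry's own level, with B3LYP-D3(BJ)/def2-SVP as the reference, B3LYP-D3(BJ)/6-31G(d)//B3LYP-D3(BJ)/def2-SVP gives a barrier, counted from the separated molecules, that is 2.0 kcal/mol lower, in electronic energy in the gas phase.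

And the third basis set? Now you have a barrier of 26.2 kcal/mol above the separated molecules, in electronic energy at B3LYP-D3(BJ)/def2-TZVP//B3LYP-D3(BJ)/def2-SVP in the gas phase. Beside it stands a -42.9 kcal/mol reaction energy between the separate, relaxed molecules of the two sides, in electronic energy at B3LYP-D3(BJ)/def2-TZVP//B3LYP-D3(BJ)/def2-SVP in the gas phase. Again the comparison: with B3LYP-D3(BJ)/def2-SVP as the reference, B3LYP-D3(BJ)/def2-TZVP//B3LYP-D3(BJ)/def2-SVP gives a barrier, counted from the separated molecules, that is 3.3 kcal/mol higher, in electronic energy in the gas phase.

Next, keep that basis set and change the functional. The calculation yields a barrier of 25.8 kcal/mol above the separated molecules, in electronic energy at PBE0-D3(BJ)/def2-TZVP//B3LYP-D3(BJ)/def2-SVP in the gas phase. For the whole step, you find a -50.9 kcal/mol reaction energy between the separate, relaxed molecules of the two sides, in electronic energy at PBE0-D3(BJ)/def2-TZVP//B3LYP-D3(BJ)/def2-SVP in the gas phase. Measured the same way, with B3LYP-D3(BJ)/def2-SVP as the reference, PBE0-D3(BJ)/def2-TZVP//B3LYP-D3(BJ)/def2-SVP gives a barrier, counted from the separated molecules, that is 2.9 kcal/mol higher, in electronic energy in the gas phase.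

What does one further functional give on that basis set? You arrive at a barrier of 28.5 kcal/mol above the separated molecules, in electronic energy at ωB97M-V/def2-TZVP//B3LYP-D3(BJ)/def2-SVP in the gas phase. The two ends of the step are separated by a -48.9 kcal/mol reaction energy between the separate, relaxed molecules of the two sides, in electronic energy at ωB97M-V/def2-TZVP//B3LYP-D3(BJ)/def2-SVP in the gas phase. Once more, with B3LYP-D3(BJ)/def2-SVP as the reference, ωB97M-V/def2-TZVP//B3LYP-D3(BJ)/def2-SVP gives a barrier, counted from the separated molecules, that is 5.6 kcal/mol higher, in electronic energy in the gas phase.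

One level remains, and it returns to the basis set of the geometry with another functional. There you see a barrier of 27.7 kcal/mol above the separated molecules, in electronic energy at ωB97X-D/def2-SVP//B3LYP-D3(BJ)/def2-SVP in the gas phase. The whole step carries a -52.1 kcal/mol reaction energy between the separate, relaxed molecules of the two sides, in electronic energy at ωB97X-D/def2-SVP//B3LYP-D3(BJ)/def2-SVP in the gas phase. Finally, with B3LYP-D3(BJ)/def2-SVP as the reference, ωB97X-D/def2-SVP//B3LYP-D3(BJ)/def2-SVP gives a barrier, counted from the separated molecules, that is 4.8 kcal/mol higher, in electronic energy in the gas phase.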